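Let us start at the reactant end of the path, where every bond still stands as drawn. Here is the step in front of you: `C[N+:4](=[CH2:1])[N-:2]C(=O)C(F)(F)F.CCOC(=O)[C:5]#[CH:3]>>CCOC(=O)[C:5]1=[CH:3][CH2:1][N:4](C)[N:2]1C(=O)C(F)(F)F`.

As drawn, from left to right, this step is a 1,3-dipolar cycloaddition of an azomethine imine to an alkyne.

Look at the molecule on the left, `[CH2:1]=[N+:4](C)[N-:2]C(=O)C(F)(F)F`. N4 carries the formal positive charge, a methyl group and a double bond to the methylene carbon C1. Its neighbour N2 carries the formal negative charge and the trifluoroacetyl group. Now take the other partner, `[CH:3]#[C:5]C(=O)OCC`. C3 carries a hydrogen, C5 carries the ethyl ester group, and a triple bond joins the two.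

What do you find on the right? The product is `CCOC(=O)[C:5]1=[CH:3][CH2:1][N:4](C)[N:2]1C(=O)C(F)(F)F`, and it holds a ring of five atoms. Go round that ring and you meet C1, N4, N2, C5 and C3. Count what has to happen. Two bonds form, C1-C3 and N2-C5. C1-N4 drops to a single bond. C3-C5 is drawn as a triple bond on the left and as a double bond in the ring. The formal charges on N4 and N2 are gone on the right, while the methyl group, the trifluoroacetyl group and the ester group all stay on their atoms.

Now we step onto the path, and you need two conventions for that. In what comes, energies are given in electronic energy at B3LYP-D3(BJ)/def2-SVP in the gas phase, unless something else is named, and a barrier is counted from the complex of the two partners. Charges are IAO charges and bond orders are Wiberg bond orders in the IAO basis.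

Keep your eye on the two pairs of atoms, C1 with C3 and N2 with C5. 1% into the stretch of the path in which the bonds change, the electronic energy at B3LYP-D3(BJ)/def2-SVP in the gas phase stands at 7.7 kcal/mol above the complex of the two partners; C1-C3 is 2.54 Å long (bond order 0.08), N2-C5 is 2.80 Å long (0.04).

Where does the transition state lie? The transition state comes at 20% of the stretch of the path in which the bonds change.

And how far have the bond changes come there? Judged by how far the bond changes have come at the transition state, 27% on average (under 40% early, over 60% late), the transition state is early; the per cent of the stretch says where it lies on the way, which is another measure.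

How high is that saddle point? The calculation finds a barrier in electronic energy above the complex of the two partners at B3LYP-D3(BJ)/def2-SVP in the gas phase that comes to 13.8 kcal/mol. Beside it stands a barrier in electronic energy above the complex of the two partners at ωB97M-V/def2-TZVP//B3LYP-D3(BJ)/def2-SVP in the gas phase that comes to 17.9 kcal/mol.

Which of the two new bonds has come further at the saddle point? C1-C3 is further along than N2-C5 at the transition state.

And do C1-C3 and N2-C5 change together, or one after the other? Along the path C1-C3 changes before N2-C5. The path runs in one stage.

Now look once more at the same two pairs, C1 with C3 and N2 with C5. 99% into the stretch of the path in which the bonds change, the electronic energy at B3LYP-D3(BJ)/def2-SVP in the gas phase stands at 34.5 kcal/mol below the complex of the two partners; C1-C3 is 1.52 Å long (bond order 1.01), N2-C5 is 1.46 Å long (0.97).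

At 99% of that stretch the path is not yet at its end: the energy there lies 11.4 kcal/mol above the minimum at the product end of the path. For the whole path, the calculation gives a reaction energy in electronic energy between the minima at the two ends of the path at B3LYP-D3(BJ)/def2-SVP in the gas phase that comes to -45.9 kcal/mol.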